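Let us begin with what is on the board: `c1cc(/[CH:9]=[CH:6]/[CH2:4][B:8]2OCCO2)ccn1>>c1cc([C@@H:9]([CH:6]=[CH2:4])[B:8]2OCCO2)ccn1`. On the left, B8 sits on C4, a methylene carbon. C4 is joined to C6, and C6 is double-bonded to C9, which carries the pyridine ring and one hydrogen. The boron belongs to a five-membered ring of two oxygens, two carbons and boron itself. On the right, B8 sits on C9, which keeps the pyridine ring, and C6 is double-bonded to C4, now a methylene end.

The step drawn here, read from left to right, is a 1,3-borotropic shift of an allylboron compound.

So B8-C9 forms and B8-C4 breaks, while C4-C6 rises to a double bond and C6-C9 drops to a single bond.

What should we expect from the structures alone? The forecaster pictured a closed path in which boron would straddle the allyl unit. The forecaster reasoned that the two ring oxygens would feed their lone pairs into boron's empty p orbital. Boron would then be a weak acceptor, and the bridged transition structure should be poorly stabilised. The forecaster expected that to push the barrier up. The pyridine ring on C9 was thought to help slightly.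

The forecaster reasoned that the product would give up the conjugation between the pyridine ring and the double bond. The forecaster judged that this loss would outweigh a supposed gain from a more substituted carbon-boron bond (a mistaken premise, since boron usually prefers the less substituted carbon), so the product should lie above the reactant.

Now we need an energy. Throughout, unless something else is named, an energy here is an electronic energy at ωB97M-V/def2-TZVP on geometries from B3LYP-D3(BJ)/def2-SVP in the gas phase, and a barrier is counted from the reactant at its lowest located minimum. For the climb to the saddle point, the calculation finds a barrier of 40.2 kcal/mol in electronic energy above the reactant at its lowest located minimum at ωB97M-V/def2-TZVP//B3LYP-D3(BJ)/def2-SVP in the gas phase. The blind forecast of 37.0 kcal/mol for the barrier in electronic energy above the reactant at its lowest located minimum at ωB97M-V/def2-TZVP//B3LYP-D3(BJ)/def2-SVP in the gas phase came out 3.2 kcal/mol too low.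

From where do we count? We have one molecule here, and a second place to start from: the minimum at the reactant end of the path. Starting there, we reach a barrier of 40.2 kcal/mol in electronic energy above the minimum at the reactant end of the path at ωB97M-V/def2-TZVP//B3LYP-D3(BJ)/def2-SVP in the gas phase.

Next we stay on the same geometries and change the level. The barrier in electronic energy above the reactant at its lowest located minimum in the gas phase, always with the saddle point and the minima on both sides as optimised at B3LYP-D3(BJ)/def2-SVP, comes to 41.7 kcal/mol at B3LYP-D3(BJ)/def2-SVP, 43.9 kcal/mol at B3LYP-D3(BJ)/def2-TZVP, 38.6 kcal/mol at M06-2X/def2-TZVP, 41.3 kcal/mol at ωB97X-D/6-311+G(d,p) and 40.2 kcal/mol at ωB97M-V/def2-TZVP.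

Each of these can be held against the level that made the geometries. We start with the same functional. Set against B3LYP-D3(BJ)/def2-SVP, B3LYP-D3(BJ)/def2-TZVP//B3LYP-D3(BJ)/def2-SVP raises the barrier, counted from the reactant at its lowest located minimum, by 2.2 kcal/mol, both in electronic energy in the gas phase. Then we change the functional. Set against B3LYP-D3(BJ)/def2-SVP, M06-2X/def2-TZVP//B3LYP-D3(BJ)/def2-SVP lowers the barrier, counted from the reactant at its lowest located minimum, by 3.1 kcal/mol, both in electronic energy in the gas phase. One more functional remains on the board. Set against B3LYP-D3(BJ)/def2-SVP, ωB97X-D/6-311+G(d,p)//B3LYP-D3(BJ)/def2-SVP moves the barrier, counted from the reactant at its lowest located minimum, by 0.4 kcal/mol, which counts as about the same, both in electronic energy in the gas phase.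

Where does the step lead? The path ends with a reaction energy of 4.3 kcal/mol in electronic energy between the minima at the two ends of the path at ωB97M-V/def2-TZVP//B3LYP-D3(BJ)/def2-SVP in the gas phase. The path also has a reaction energy of 6.0 kcal/mol in electronic energy between the minima at the two ends of the path at B3LYP-D3(BJ)/def2-SVP in the gas phase. The molecules give a reaction energy of 4.4 kcal/mol in electronic energy between the separate, relaxed molecules of the two sides at ωB97M-V/def2-TZVP//B3LYP-D3(BJ)/def2-SVP in the gas phase. The blind forecast of 4.0 kcal/mol for the reaction energy in electronic energy between the separate, relaxed molecules of the two sides at ωB97M-V/def2-TZVP//B3LYP-D3(BJ)/def2-SVP in the gas phase came out 0.4 kcal/mol too low, which counts as a hit.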